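Which bonds change in the step `O(c1[c:6]c(C)ccc1-n1c(N)nc2ccccc21)C[CH:9]=[CH2:8]>>C1[C@@H:9]([c:6]2c(ccc(c2O1)-n1c2c(nc1N)cccc2)C)[CH2:8]`, and what does the calculation give for its geometry and energy? In the reactant, C6 is the ring carbon that carries the radical. Its two ring neighbours are the carbon bearing the methyl group and the carbon bearing the oxygen of the allyloxy group. That oxygen is joined through a methylene group to C9, and C9 is double-bonded to the terminal carbon C8. The next ring carbon beyond the oxygen-bearing one holds a ring nitrogen of an aminobenzimidazole group. The reaction is a five-membered ring closure by an aryl radical on an allyl group. C9-C6 forms, and C8-C9 falls to a single bond. In the product, C9 is a member of the new ring, and C8 is a methylene radical carbon attached to it. Two questions open the geometry: how long is C9-C6 at the saddle point, and what is C8-C9 there? The optimised transition state has C9-C6 of length 2.31 Å at the transition state, with C8-C9 of length 1.34 Å at the saddle point. Beside these stand C8-C9 measuring 1.32 Å at the reactant end and C8-C9 measuring 1.48 Å at the product end. The ring itself shows a C9-C6 separation of 1.52 Å at the path's end. How high is the barrier to this transition state, and where does the step finish in energy? For these questions, gas-phase free energy (1 atm, 298 K, low modes treated after Grimme) is meant, measured from the starting minimum. The neural network potential OrbMol v2 supplied both geometries and energies. The step has a barrier that comes to 2.6 kcal/mol. The calculation also finds a reaction energy of -33.3 kcal/mol between the two end minima. The path was followed from a single starting conformer. The potential aims to copy ωB97M-V in def2-TZVPD.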